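I start where the forecaster started. It saw the structures, the bonds that change, the level and the medium. It saw no number of the calculation. So I read the drawing the same way.

The step as drawn: `C/[N+:1]([CH2-:9])=[CH:5]/[C:8](C)=O.C=CC[CH:2]=[CH2:6]>>C=CC[C@@H:2]1[C@@H:5]([C:8](C)=O)[N:1](C)[CH2:9][CH2:6]1`. The step drawn here, read from left to right, is a 1,3-dipolar cycloaddition of an azomethine ylide to an alkene. Partner A is `[CH2-:9]/[N+:1](C)=[CH:5]\[C:8](C)=O`, which bears N1, C5, C8 and C9, and partner B is `C=CC[CH:2]=[CH2:6]`, which bears C2 and C6.

I go through the drawing atom by atom. N1 carries a methyl group and a positive charge, and it links C9 to C5. C9 is a methylene end with a negative charge. C5 carries the acetyl group, and C8 is the carbonyl carbon of that group. In partner B, C2 carries the allyl arm and C6 is the terminal carbon of the reacting double bond. The other double bond of partner B stays as it is in the drawing. C5-C2 forms. C9-C6 forms. C2-C6 drops to a single bond, and so does N1-C5. The product as drawn holds a five-membered ring with one nitrogen in it, and the acetyl group and the allyl arm stay on that ring.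

Now the forecast, one thought at a time. The forecaster reasoned that the acetyl group would pull electron density away from C5. It reasoned that C9 would carry most of the nucleophilic character. The forecaster expected that richer end to attack the terminal carbon C6. It expected a shorter distance for C9-C6 than for C5-C2 at the transition state. The forecaster thought the acetyl group should stabilize the ylide as a whole and lift the barrier somewhat. It reasoned that an alkene with no activating group would keep the reaction from being very fast. The forecaster judged the height of the barrier from these two effects. The forecaster concluded that the transition state would be early. Its geometry should still resemble the separated molecules more than the ring product.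

I turn to the calculation now and take one thing at a time. The path runs in one stage. The level is ωB97M-V/def2-TZVP//B3LYP-D3(BJ)/def2-SVP in the gas phase, the energies are given in electronic energy and a barrier is counted from the separated molecules, unless something else is named. For the two ends of the step, the calculation has a -58.4 kcal/mol reaction energy between the separate, relaxed molecules of the two sides, in electronic energy at ωB97M-V/def2-TZVP//B3LYP-D3(BJ)/def2-SVP in the gas phase. For the height of the pass, it gives a barrier of 5.3 kcal/mol above the separated molecules, in electronic energy at ωB97M-V/def2-TZVP//B3LYP-D3(BJ)/def2-SVP in the gas phase. The blind forecast of 14.0 kcal/mol for the barrier in electronic energy above the separated molecules at ωB97M-V/def2-TZVP//B3LYP-D3(BJ)/def2-SVP in the gas phase lies 8.7 kcal/mol over the calculated value.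

I want the orbitals of the two molecules next. Partner A brings the HOMO of partner A at -5.2 eV at B3LYP-D3(BJ)/def2-SVP and the LUMO of partner A at -1.3 eV at B3LYP-D3(BJ)/def2-SVP. Partner B brings the HOMO of partner B at -7.1 eV at B3LYP-D3(BJ)/def2-SVP and the LUMO of partner B at 0.0 eV at B3LYP-D3(BJ)/def2-SVP. The gap from the HOMO of partner A to the LUMO of partner B at B3LYP-D3(BJ)/def2-SVP, 5.2 eV, is smaller than the gap from the HOMO of partner B to the LUMO of partner A at B3LYP-D3(BJ)/def2-SVP, 5.8 eV.

Now the geometry. The finished ring gives me the scale, with C5-C2 measuring 1.55 Å at the product end of the path and C9-C6 measuring 1.53 Å. I move to the saddle point itself. The optimised structure has C9-C6 measuring 2.19 Å at the transition state. The forecast of 2.20 Å for C9-C6 is 0.01 Å longer than the calculated value and counts as a hit. The other new bond shows C5-C2 measuring 2.55 Å. The forecast of 2.45 Å for C5-C2 is 0.10 Å shorter than the calculated value and counts as a hit.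

How far have the bonds come, and where has the charge gone? The bond orders are of Wiberg's kind, in the IAO basis and the charges are IAO charges, at B3LYP-D3(BJ)/def2-SVP. I check the charge between the two molecules. Partner A has given up 0.05 e of charge at the transition state, and partner B has taken up 0.05 e of charge at the transition state. On the alkene carbons I compare the two points of the path. C2 starts with a charge of -0.12 e on C2 at the reactant end of the path and then shows a charge of -0.14 e on C2 at the transition state. C6 starts with a charge of -0.30 e on C6 at the reactant end of the path and then shows a charge of -0.31 e on C6 at the transition state.

The bond orders come next. The saddle point has C5-C2 with a bond order of 0.23 and C9-C6 with a bond order of 0.38. It also carries C2-C6 with a bond order of 1.57, C5-C8 with a bond order of 1.17 and C9-N1 with a bond order of 1.34. I put each new bond on its own scale. C5-C2 stands at 22% of its change in bond order, and C9-C6 stands at 37% of its change in bond order. The two forming bonds have made 30% of their change in bond order on average. The calculation adds a synchronicity of 0.75 at the transition state. The blind forecast that the transition state would be early holds: the transition state is early.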